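`[nH]1c(-n2[c:3]([O-:9])c(CC=C)c(n2)C)nc2c1cccc2.[CH3:5][Br:7]`

What barrier does the step below have, and how long are O9-C5 and C5-Br7 at its transition state? The forecaster could see the structures, the bonds that change, the level, the medium and what was asked; it could see no number of the calculation. The reaction as drawn is `[nH]1c(-n2[c:3]([O-:9])c(CC=C)c(n2)C)nc2c1cccc2.[CH3:5][Br:7]>>c1c2nc([nH]c2ccc1)-n1nc(C)c([c:3]1[O:9][CH3:5])CC=C.[Br-:7]`. What happens here is an SN2 attack on an alkyl halide by an aryloxide. The substrate is an anion with its formal negative charge on O9, and O9 is bonded to the ring carbon C3. Its ring bears an allyl group, a methyl group and, on a ring nitrogen, a benzimidazole substituent. The bromomethane offers C5, which carries three hydrogens and Br7. O9-C5 forms and C5-Br7 breaks.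

The forecaster reasoned that an ion and a polar alkyl halide would attract each other strongly. That attraction should bring the saddle point close to the energy of the isolated molecules. The forecaster thought that the charge on O9 would spread through C3 into the ring. The benzimidazole substituent should withdraw electron density further, and its ring hydrogen might turn towards O9. Both effects should make the anion less reactive than a simple, localized oxygen anion. The forecaster argued that the large polarizable framework would help the dispersed charge at the transition state, and that bromide would be a good leaving group. It concluded that the barrier should lie above that of a simple oxygen anion. For the lengths, the forecaster pictured C5-Br7 stretched at the transition state and O9-C5 longer than in the product.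

Both energies and geometries are those of OrbMol v2 (a neural network potential). Numbers mean gas-phase electronic energy, measured from the isolated molecules, unless said otherwise. This step has an 8.3 kcal/mol barrier. The blind guess of 2.0 kcal/mol for the barrier turned out 6.3 kcal/mol too low. A single starting conformer underlies the barrier.

Next comes the saddle point itself. GFN2-xTB yielded both the charges and the Wiberg bond orders. Around C5 the computation gives O9-C5-Br7 at 179° in the transition state. The two bonds at C5 carry a bond order of 0.35 for O9-C5 in the transition state and a bond order of 0.55 for C5-Br7. The bond from the ring to O9 has a bond order of 1.27 for C3-O9. Between the partners, the substrate has given up charge at the saddle point, and the bromomethane has taken up charge at the transition state.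

For the bond to oxygen, the computed structures have O9-C5 at 1.45 Å at the path's product end and O9-C5 at 1.98 Å in the transition structure. The forecast of 2.02 Å for O9-C5 was 0.04 Å too long. The carbon-bromine bond comes out with a C5-Br7 separation of 1.96 Å at the reactant end and C5-Br7 at 2.40 Å at the transition state. The forecast of 2.30 Å for C5-Br7 was 0.10 Å too short. The potential was built to copy ωB97M-V with def2-TZVPD.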